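What is the barrier of the step below, and which numbers can stand for it? The step as drawn is `C[N+:9](=[CH2:2])[N-:3]C(=O)C(F)(F)F.C/[CH:7]=[CH:6]\C=O>>C[N:9]1[CH2:2][C@@H:7](C)[C@@H:6](C=O)[N:3]1C(=O)C(F)(F)F`.

In the first molecule, N9 carries a methyl group and the positive formal charge, and it is double-bonded to the methylene carbon C2. N9 is also bonded to N3, which bears the negative formal charge and a trifluoroacetyl group. In the second molecule, C7 carries a methyl group, C6 carries a formyl group, and a double bond joins the two. The step drawn here, read from left to right, is a 1,3-dipolar cycloaddition of an azomethine imine to an alkene. On the right of the arrow, C2 is joined to C7 and N3 to C6, so a ring closes through N9. Two bonds form, C2-C7 and N3-C6. C2-N9 drops to a single bond, and C7-C6 drops to a single bond. The saddle point between the two ends has the exo shape, and the carbonyl group on C6 is s-cis.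

One saddle point can carry several numbers. How high does it stand above the separated molecules? What happens to that height when the same geometries go to other levels of theory? And where does the step lead?

A convention comes first: energies are given in electronic energy at ωB97M-V/def2-TZVP//B3LYP-D3(BJ)/def2-SVP in the gas phase and a barrier is counted from the separated molecules, unless something else is named. The calculation gives this saddle point a barrier of 11.2 kcal/mol at ωB97M-V/def2-TZVP//B3LYP-D3(BJ)/def2-SVP in the gas phase, in electronic energy, above the separated molecules.

The level of theory is the next thing to vary, while the structures stay untouched. With the saddle point and the minima on both sides kept as optimised at B3LYP-D3(BJ)/def2-SVP, the barrier in electronic energy above the separated molecules in the gas phase comes to 4.0 kcal/mol at B3LYP-D3(BJ)/def2-SVP, 7.3 kcal/mol at PBE0-D3(BJ)/def2-TZVP, 7.3 kcal/mol at ωB97X-D/def2-SVP and 11.2 kcal/mol at ωB97M-V/def2-TZVP. Two of these levels can also be set, one at a time, against the level that produced the geometries. Set against B3LYP-D3(BJ)/def2-SVP, PBE0-D3(BJ)/def2-TZVP//B3LYP-D3(BJ)/def2-SVP raises the barrier, counted from the separated molecules, by 3.3 kcal/mol; both barriers are in electronic energy in the gas phase. Next, set against B3LYP-D3(BJ)/def2-SVP, ωB97X-D/def2-SVP//B3LYP-D3(BJ)/def2-SVP raises the barrier, counted from the separated molecules, by 3.3 kcal/mol; both barriers are in electronic energy in the gas phase.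

What remains is the other end of the path, the ring with its two new bonds. The geometry's own level gives a reaction energy of -28.5 kcal/mol at B3LYP-D3(BJ)/def2-SVP in the gas phase, in electronic energy, between the minima at the two ends of the path. The step ends with a reaction energy of -33.8 kcal/mol at ωB97M-V/def2-TZVP//B3LYP-D3(BJ)/def2-SVP in the gas phase, in electronic energy, between the minima at the two ends of the path.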